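What does it take for the azide on this ring to close onto the ring nitrogen?

Good question, and we can take it slowly, beginning with the drawing: `COc1co[c:6]([N:1]=[N+:9]=[N-:3])[n:7]1>>COc1co[c:6]2[n:1][n:9][n:3][n:7]12`. On the left stands a five-membered ring holding one oxygen and one nitrogen. C6 lies between that ring oxygen and N7, and C6 carries the azide chain, which runs N1, N9, N3. The other neighbour of N7 is the ring carbon with the methoxy group, and the remaining ring carbon bears a hydrogen and links the methoxy carbon to the ring oxygen. Formal charges sit on the chain: plus on N9, minus on the terminal N3. Now trace the connections around C6. N3 reaches C6 through N9 and N1, and N7 is bonded to C6 directly.

On the right the formal charges are gone from the drawing, and N3 is bonded to N7. The product as drawn holds two five-membered rings that share one bond.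

As drawn, from left to right, this step is an azide-tetrazole ring closure.

One new bond appears in the drawing: N7-N3 forms. Throughout, the bond orders are of Wiberg's kind, in the IAO basis and the charges are IAO charges. Three bonds already drawn, C6-N1, N9-N3 and C6-N7, belong to that same closing ring, and the calculation has their bond orders change in the same step.

That leaves several things open. How much energy does the closure cost on the way up? Where along the path does the transition state lie? At what point does N7-N3 reach the middle of its change? Does the path run in one stage or in several?

For every energy from here on, the level is B3LYP-D3(BJ)/def2-SVP in the gas phase and the energies are given in electronic energy, unless something else is named; a barrier is counted from the minimum at the reactant end of the path.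

Let us follow one distance along the path, the gap between N7 and N3, the pair that carries the new bond. In the calculation, at 5% of the stretch of the path in which the bonds change the electronic energy at B3LYP-D3(BJ)/def2-SVP in the gas phase is 21.6 kcal/mol above the minimum at the reactant end of the path, with N7-N3 at 2.35 Å (bond order 0.11).

Now leave that spot and go to the top of the climb. Where is it? The transition state lies at 56% of the stretch of the path in which the bonds change, and judged by how far the bond changes have come, the transition state is central. The top carries a barrier in electronic energy above the minimum at the reactant end of the path at B3LYP-D3(BJ)/def2-SVP in the gas phase that comes to 31.2 kcal/mol. Right beside it stands a barrier in electronic energy above the minimum at the reactant end of the path at ωB97M-V/def2-TZVP//B3LYP-D3(BJ)/def2-SVP in the gas phase that comes to 28.6 kcal/mol.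

Next, take the new bond itself and ask where the middle of its change falls. N7-N3 reaches half of its change at 58% of the stretch of the path in which the bonds change. On the question of stages, the path has a single stage.

Go on toward the product side now and read the distance between N7 and N3 again, with its bond order beside it. On the computed path, at 96% of the stretch of the path in which the bonds change the electronic energy at B3LYP-D3(BJ)/def2-SVP in the gas phase is 22.6 kcal/mol above the minimum at the reactant end of the path, with N7-N3 at 1.44 Å (bond order 1.07).

At 96% of that stretch the path is not yet at its end: the energy there lies 3.7 kcal/mol above the minimum at the product end of the path. The step comes with a reaction energy of 18.9 kcal/mol in electronic energy between the minima at the two ends of the path at B3LYP-D3(BJ)/def2-SVP in the gas phase.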